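Which groups sit on the reacting atoms of `O=[S:5]1(=O)[CH2:1][C:4](C(F)F)=[CH:9][C@H:8]1c1ccccc1>>O=[S:5]=O.FC(F)[C:4](=[CH2:1])/[CH:9]=[CH:8]\c1ccccc1`? S5 carries two oxygens, each doubly bonded, and two carbons, C1 and C8. C1 is a methylene carbon with two hydrogens and no other group. C8 carries one hydrogen and a phenyl group, and it is a stereocentre as drawn. Next to C1 stands C4, which bears the difluoromethyl group; next to C8 stands C9, which bears one hydrogen. C4 and C9 are joined by a double bond.

What ring do these atoms make? S5, C1, C4, C9 and C8 close a five-membered ring, with sulfur as its one heteroatom and one carbon-carbon double bond in it. The two sides of the ring differ as drawn: the difluoromethyl group stands on the side of C1, and the phenyl group stands on C8.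

What leaves and what stays? On the right of the arrow, S5 has left the carbon skeleton with both its oxygens, as sulfur dioxide, `O=[S:5]=O`. The four ring carbons stay joined in one open chain, the diene `[CH2:1]=[C:4](/[CH:9]=[CH:8]\c1ccccc1)C(F)F`. C1-S5 breaks and C8-S5 breaks in the same step. Two bonds break, and both are bonds to S5.

What does the chain look like? It runs from the methylene end C1 through C4, with its difluoromethyl group, and C9 to C8, with its phenyl group. As drawn, C4 and the phenyl group stand cis across the double bond between C9 and C8. The stereocentre at C8 is gone from the drawing.

How high is the barrier to this loss of S5 from the ring?

Energies are electronic, at B3LYP-D3(BJ)/def2-SVP; the barrier is counted from the minimum at the reactant end of the path; each number in a solvent rests on single points at the gas-phase geometries and is set against the gas phase; 0.5 kcal/mol or less counts as about the same. The calculation finds a barrier of 18.6 kcal/mol in the gas phase for this step.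

In acetonitrile the conductor-like model raises the barrier by 2.3 kcal/mol and SMD raises it by 2.4 kcal/mol. In toluene the conductor-like model raises the barrier by 1.3 kcal/mol and SMD raises it by 1.1 kcal/mol. Of the two solvents in the conductor-like model, acetonitrile gives the higher barrier, by 1.0 kcal/mol.

The charges are IAO charges. The labelled atoms are S5, C1, C4, C9 and C8, the ring atoms as drawn, and at them C1-S5 and C8-S5 break, C1-C4 rises to a double bond, C9-C8 rises to a double bond and C4-C9 drops to a single bond. At the transition state the labelled atoms bear 0.65 e less charge, signs aside, than at the reactant end of the path. In every 100 steps computed alike whose labelled atoms bear over 0.10 e less charge, signs aside, at the transition state, acetonitrile in the conductor-like model lowers the barrier in 31, raises it in 34 and leaves it about the same in 35: this step belongs to the 34 with the higher barrier; in SMD acetonitrile raises this step's barrier. On the same geometries the more reliable ωB97M-V/def2-TZVP gives this step a gas-phase barrier of 34.0 kcal/mol.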